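`COC[N:8]=[N+:2]=[N-:9].COCC[C:1]#[CH:4]>>COCC[c:1]1[n:9][n:2][n:8](COC)[cH:4]1`

`CC[N:8]=[N+:2]=[N-:9].COCC[C:1]#[CH:4]>>CC[n:8]1[n:2][n:9][c:1](CCOC)[cH:4]1`

The pair shown is made of two reactions of a single class: each time, from left to right as drawn, a 1,3-dipolar cycloaddition of an azide to an alkyne.

The alkyne is the same in the methoxymethyl member and the ethyl member: its terminal carbon C4 carries hydrogen, and C1 carries a two-carbon chain ending in a methoxy group. Beside it on the left-hand side of each member stands an organic azide, a chain of three nitrogens, N8, N2 and N9, in which N2 bears a formal positive charge and the terminal N9 a formal negative charge. The right-hand side of each member is a single molecule, a triazole: a five-membered ring of the atoms C1, N9, N2, N8 and C4. Two bonds are new on that side, N8-C4 and N9-C1. The carbon-carbon triple bond of the alkyne and the formal charges of the azide are gone there, and no bond is broken outright. The one group that is changed is the substituent on N8: methoxymethyl in the methoxymethyl member, ethyl in the ethyl member. On each side it sits directly on N8, an atom whose bonds change: on the end nitrogen of the azide at the left, on the ring nitrogen next to C4 at the right. In both groups a methylene carbon is bonded to N8; that carbon carries a methoxy oxygen in the methoxymethyl member and a methyl carbon in the ethyl member.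

The structures of reactants and products were optimised once, in the gas phase, and both media use them; only the medium changes; the reaction energies stay electronic and at B3LYP-D3(BJ)/def2-SVP; reaction energies are ranked with their signs, the more negative being the lower, and not ranked at 1.0 kcal/mol or less apart; right-hand side less left-hand side, taken between the separate, relaxed molecules of the two sides: that is either member's reaction energy. The reaction energies in the gas phase are -76.0 kcal/mol (the methoxymethyl member) and -76.6 kcal/mol (the ethyl member); the two differ by 0.6 kcal/mol: too close to call. Taken in a conductor-like polarizable continuum model of acetonitrile, the reaction energy is -76.8 kcal/mol in the methoxymethyl member's case and -78.0 kcal/mol in the ethyl member's; the two differ by 1.2 kcal/mol, with the ethyl member the lower. Run the ethyl member's reaction forwards and the methoxymethyl member's backwards, on paper: the energy of that exchange is the ethyl member's reaction energy less the methoxymethyl member's. The methoxymethyl member's reaction energy shifts by -0.8 kcal/mol between the gas phase and the conductor-like model of acetonitrile; the ethyl member's shifts by -1.4 kcal/mol: the difference goes from -0.6 kcal/mol to -1.2 kcal/mol, a change of 0.6 kcal/mol. From 327 reactions of this class 420 pairs were formed and counted: a pair's difference changes by a median of 0.4 kcal/mol, against 1.2 kcal/mol for a reaction energy alone, both as sizes; in eight pairs out of ten the change is 1.0 kcal/mol or less; ranking is possible in the gas phase for 264 pairs: in the conductor-like model of acetonitrile the ranking comes out the same in 215, opposite in 1, too close to call in 48; the pairs counted for the class include this pair. Looking ahead to the next pair of this class, no correction is applied: the difference in the gas phase is taken over in the conductor-like model of acetonitrile, and eight times out of ten that misses by 1.0 kcal/mol or less; the lower member stays the lower in 215 of 264 pairs that can be ranked; one reaction energy alone shifts by 1.2 kcal/mol in the median, at least double the 0.4 kcal/mol of a difference; the counts compare one setting with the other and give no verdict on the continuum model. Carried over unchanged, this pair's difference would be off by 0.6 kcal/mol, within the 1.0 kcal/mol allowed; no ranking can be given in the gas phase; in the conductor-like model of acetonitrile the ethyl member is the lower.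

How often such an estimate holds was counted on some computed cases of the class; for further cases it may hold less often.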